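In the reactant `c1coc([C@H:9]([F:6])[CH2:1][SiH3:3])c1`, the stereocentre C9 bears fluorine F6, one hydrogen and a furan ring, attached through the ring carbon next to the ring oxygen. Its neighbour C1 is a methylene carbon that bears the silyl group through silicon Si3. The reaction as drawn is `c1coc([C@H:9]([F:6])[CH2:1][SiH3:3])c1>>[F:6][SiH3:3].c1coc([CH:9]=[CH2:1])c1`. The step drawn here, read from left to right, is a four-centre beta-elimination of a 2-substituted ethylsilane. The fluorine and the silicon stand on adjacent carbons, C9 and C1, and the two atoms share no bond in the reactant. Of the bonds drawn, C9-F6 and Si3-C1 break and Si3-F6 forms. One product is fluorosilane, in which Si3 now bears F6. In the other, C1-C9 rises to a double bond, and C9 and C1 make up a vinyl group on the furan ring, with C9 no longer a stereocentre. Counted from the reactant at its lowest located minimum: electronic energies, gas phase, geometries from B3LYP-D3(BJ)/def2-SVP throughout. 27.3 kcal/mol at B3LYP-D3(BJ)/def2-SVP, 26.6 kcal/mol at ωB97M-V/def2-TZVP: this step's barrier moves by -0.7 kcal/mol between the two. In its class, 114 steps computed alike, the same change comes to +1.3 kcal/mol in the median and to between -1.9 kcal/mol and +3.1 kcal/mol in eight of ten: this step lies inside that span. Between B3LYP-D3(BJ)/def2-SVP and ωB97M-V/def2-TZVP the class moves by +1.3 kcal/mol in the median, less than the scatter around it: what counts on a next step of this class computed alike is the allowance, 3.2 kcal/mol around the barrier at B3LYP-D3(BJ)/def2-SVP with the median added: it held in eight of ten or more of these steps. This step's own barriers, 27.3 kcal/mol at B3LYP-D3(BJ)/def2-SVP and 26.6 kcal/mol at ωB97M-V/def2-TZVP, differ by 0.7 kcal/mol; the sum with the median, 28.6 kcal/mol, is 2.0 kcal/mol off, within the allowance; for this one step adding the median widens the miss. This step does not belong to the 114 steps counted.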